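`C[C:8]([CH:9]=[CH2:4])=[CH2:1].N#C[C:2]#[C:7]C#N>>C[C:8]1=[CH:9][CH2:4][C:2](C#N)=[C:7](C#N)[CH2:1]1`

`CO[C:8]([CH:9]=[CH2:4])=[CH2:1].N#C[C:2]#[C:7]C#N>>CO[C:8]1=[CH:9][CH2:4][C:2](C#N)=[C:7](C#N)[CH2:1]1`

The pair shown is made of two reactions of a single class: from left to right as drawn, a Diels-Alder reaction with an alkyne as the dienophile each time.

Same in both: the alkyne partner on the left-hand side, with its triple bond C2-C7 and one cyano group on each of C2 and C7, and, in the other partner, a four-carbon chain of C1, C8, C9 and C4, with double bonds C8-C1 and C4-C9 joined through the single bond C9-C8. The right-hand side of each member is one molecule, built on a six-membered ring of C8, C9, C4, C2, C7 and C1. Two bonds are new there: C4-C2 and C1-C7. No bond breaks; what is gone are the double bonds at C8-C1 and C4-C9 and the triple bond at C2-C7. C8-C1 drops to a single bond, C4-C9 drops to a single bond, C9-C8 rises to a double bond, and C2-C7 is a double bond as drawn on the right.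

The one change between members is the group on C8: a methyl group in the methyl member, a methoxy group, attached through its oxygen, in the methoxy member. On both sides it stands directly on C8, an atom whose bonds change; on the right, that makes it a substituent on the ring double bond C9-C8. C1, an end of the new bond C1-C7, is the neighbour of C8, and C4 is two atoms away through C9.

Either member's reaction energy is a difference between the separate, relaxed molecules of the two sides: right-hand side less left-hand side; only the medium changes; the reaction energies stay electronic and at B3LYP-D3(BJ)/def2-SVP; reactants and products keep their gas-phase structures, and the solvent model is applied to these in a single-point calculation; lower means further towards the negative; at 1.0 kcal/mol or less apart, two reaction energies are too close to call.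

The methyl member's reaction energy in the gas phase amounts to -68.5 kcal/mol, the methoxy member's to -67.9 kcal/mol; neither is named as the lower, since 0.6 kcal/mol is too close to call.

The methyl member has a reaction energy of -71.8 kcal/mol in a conductor-like polarizable continuum model of acetonitrile, the methoxy member one of -70.7 kcal/mol; the methyl member's reaction energy is the lower of the two, by 1.1 kcal/mol.

On paper, the methoxy member's reaction forwards and the methyl member's backwards add up to an exchange, whose energy is the methoxy member's reaction energy less the methyl member's.

The methyl member's reaction energy shifts by -3.3 kcal/mol between the gas phase and the conductor-like model of acetonitrile; the methoxy member's shifts by -2.8 kcal/mol; the difference was +0.6 kcal/mol and becomes +1.1 kcal/mol: a change of 0.5 kcal/mol.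

The count for this class covers 67 pairs built from 89 reactions: this change of medium shifts a reaction energy by 1.1 kcal/mol and the difference within a pair by 0.4 kcal/mol, median sizes; in eight pairs out of ten the difference changes by at most 0.9 kcal/mol; 53 pairs can be ranked in the gas phase, and in the conductor-like model of acetonitrile the ranking is unchanged in 46, reversed in none and lost, as too close, in 7; this pair was itself counted.

Looking ahead to the next pair of this class, take the difference in the conductor-like model of acetonitrile to be its value in the gas phase: within 0.9 kcal/mol of that value eight times out of ten; of the 53 ranked pairs the ranking survives in 46; one reaction energy alone shifts by 1.1 kcal/mol in the median, at least double the 0.4 kcal/mol of a difference; the 0.9 kcal/mol reflects how the differences scatter, not how accurate the continuum model is.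

This pair: a change of 0.5 kcal/mol in the difference, within the 0.9 kcal/mol that covers eight pairs in ten; and a ranking is possible in the conductor-like model of acetonitrile (the methyl member lower) but not in the gas phase.

How often such an estimate holds was counted on some computed cases of the class; for further cases it may hold less often.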